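Fluorine sits directly on one reacting carbon, and a trifluoromethyl group sits directly on another, in the reaction `O=[C:4]=[CH:8]F.O=[C:5]=[CH:7]C(F)(F)F>>O=[C:4]1[C@H:8](F)[C:5](=O)[C@@H:7]1C(F)(F)F`. The step drawn here, read from left to right, is a [2+2] cycloaddition of two ketenes to a cyclobutane-1,3-dione.

What is each molecule? The fluorine-bearing ketene has the chain of oxygen, C4 and C8: C4 carries a doubly bonded oxygen and is doubly bonded to C8, and C8 carries one hydrogen and one fluorine. The trifluoromethyl ketene has the chain of oxygen, C5 and C7: C5 carries a doubly bonded oxygen and is doubly bonded to C7, and C7 carries one hydrogen and the trifluoromethyl group, whose carbon holds three fluorines. C4 and C5 bear no hydrogen and no other group. The fluorine atoms are therefore one bond from C8 in the one molecule and two bonds from C7 in the other.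

Which bonds are new? Two bonds form, and each joins the two molecules. The new bond C8-C5 links the fluorine-bearing carbon to the carbonyl carbon of the trifluoromethyl ketene. The new bond C4-C7 links the carbonyl carbon of the fluorine-bearing ketene to the carbon that holds the trifluoromethyl group. Each carbonyl carbon thus bonds to the substituted carbon of its partner.

What becomes of the double bonds between carbons? C8-C4 drops to a single bond, and C7-C5 drops to a single bond. As drawn, no bond breaks and no atom leaves.

What does the product hold that the two ketenes lack? It holds a four-membered ring of carbons, closed through the two new bonds. C4 and C5 face each other across this ring, and each bears a carbonyl oxygen. C8 bears hydrogen and fluorine, C7 bears hydrogen and the trifluoromethyl group, and both are drawn as stereocentres.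

In this class two molecules meet at the saddle point; level, geometries and harmonic frequencies: B3LYP-D3(BJ)/def2-SVP; ideal gases, 298.15 K, 1 atm each; barriers count from the separated molecules. From electronic to Gibbs free energy a barrier adds three changes: zero-point energy, thermal enthalpy, and entropy times minus the temperature. The barrier goes from 9.9 kcal/mol in electronic energy to 23.1 kcal/mol in free energy: by +13.2 kcal/mol. Two molecules become one unit at the saddle point, so free motion turns into vibration: the entropy term alone comes to +12.5 kcal/mol. 99 reactions counted for the class: a median correction of +13.8 kcal/mol, four in five between +12.9 kcal/mol and +14.7 kcal/mol; here it lies inside that range. Among these reactions a correction of +13.8 kcal/mol brought the electronic barrier to the one in free energy, within a margin of 0.9 kcal/mol, in at least four cases in five. Here: 23.7 kcal/mol by the sum, 23.1 kcal/mol by the calculation: 0.6 kcal/mol apart, inside the margin.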